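Let us look at what sits around the reacting atoms in `C[C:4]([O:7][C@@H:8](C(=O)C(F)(F)F)[CH:3]=[CH2:1])=[CH2:9]`. O7 links two carbon atoms. One is C4, which carries a methyl group and is double-bonded to the methylene end C9. The other is C8, which carries a hydrogen, the trifluoroacetyl group, and the vinyl unit made of C3 and the methylene end C1. So we have two terminal alkenes joined through two atoms, O7 and C8.

Now we draw the product, `C[C:4](=[O:7])[CH2:9][CH2:1]/[CH:3]=[CH:8]\C(=O)C(F)(F)F`, beside it. C9-C1 forms, and O7-C8 breaks. C4-O7 rises to a double bond, which gives us the methyl ketone, and C8-C3 rises to a double bond next to the trifluoroacetyl carbonyl. C9-C4 drops to a single bond, and C3-C1 drops to a single bond. Going round, the atoms C1, C3, C8, O7, C4 and C9 are the ones that take part. At the saddle point the reacting atoms form a ring of six atoms, in a chair, with the trifluoroacetyl carbonyl s-cis to the forming C8-C3 double bond. That saddle point and the minima on both sides were optimised at B3LYP-D3(BJ)/def2-SVP in the gas phase; every other level we write on the board is a single point on those geometries.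

Two questions are open. How high is the barrier at the geometry's own level? And how far does the number differ when other levels are put on the same structures?

Before any energy, our convention: energies are given in electronic energy at B3LYP-D3(BJ)/def2-SVP in the gas phase, unless something else is named, and a barrier is counted from the reactant at its lowest located minimum. For this rearrangement we write down a barrier in electronic energy above the reactant at its lowest located minimum at B3LYP-D3(BJ)/def2-SVP in the gas phase that comes to 22.4 kcal/mol. The other side of the step comes with a reaction energy of -27.0 kcal/mol in electronic energy between the separate, relaxed molecules of the two sides at B3LYP-D3(BJ)/def2-SVP in the gas phase.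

We start with the two levels whose names are closest to the geometry's own. With the other small basis set, we have a barrier in electronic energy above the reactant at its lowest located minimum at B3LYP-D3(BJ)/6-31G(d)//B3LYP-D3(BJ)/def2-SVP in the gas phase that comes to 20.8 kcal/mol. As a shift, set against B3LYP-D3(BJ)/def2-SVP, B3LYP-D3(BJ)/6-31G(d)//B3LYP-D3(BJ)/def2-SVP lowers the barrier, counted from the reactant at its lowest located minimum, by 1.7 kcal/mol, both in electronic energy in the gas phase. The second of these two levels gives a barrier in electronic energy above the reactant at its lowest located minimum at B3LYP/6-31G(d)//B3LYP-D3(BJ)/def2-SVP in the gas phase that comes to 23.6 kcal/mol. Here set against B3LYP-D3(BJ)/def2-SVP, B3LYP/6-31G(d)//B3LYP-D3(BJ)/def2-SVP raises the barrier, counted from the reactant at its lowest located minimum, by 1.1 kcal/mol, both in electronic energy in the gas phase.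

Next on the board is the remaining level with the geometry's basis set, where we find a barrier in electronic energy above the reactant at its lowest located minimum at ωB97X-D/def2-SVP//B3LYP-D3(BJ)/def2-SVP in the gas phase that comes to 30.1 kcal/mol. For this one, set against B3LYP-D3(BJ)/def2-SVP, ωB97X-D/def2-SVP//B3LYP-D3(BJ)/def2-SVP raises the barrier, counted from the reactant at its lowest located minimum, by 7.7 kcal/mol, both in electronic energy in the gas phase.

Then the two triple-zeta levels. One yields a barrier in electronic energy above the reactant at its lowest located minimum at PBE0-D3(BJ)/def2-TZVP//B3LYP-D3(BJ)/def2-SVP in the gas phase that comes to 25.6 kcal/mol, and set against B3LYP-D3(BJ)/def2-SVP, PBE0-D3(BJ)/def2-TZVP//B3LYP-D3(BJ)/def2-SVP raises the barrier, counted from the reactant at its lowest located minimum, by 3.1 kcal/mol, both in electronic energy in the gas phase. The other yields a barrier in electronic energy above the reactant at its lowest located minimum at M06-2X/def2-TZVP//B3LYP-D3(BJ)/def2-SVP in the gas phase that comes to 31.3 kcal/mol. Its reaction energy enters as a reaction energy of -24.1 kcal/mol in electronic energy between the separate, relaxed molecules of the two sides at M06-2X/def2-TZVP//B3LYP-D3(BJ)/def2-SVP in the gas phase. For the barrier, set against B3LYP-D3(BJ)/def2-SVP, M06-2X/def2-TZVP//B3LYP-D3(BJ)/def2-SVP raises the barrier, counted from the reactant at its lowest located minimum, by 8.8 kcal/mol, both in electronic energy in the gas phase.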